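`CCC[C@:9]1(c2ccccc2)[CH2:3][C:5](=O)[O:8]1`

Start with the bonds that have to break, C3-C5 and C9-O8, and read them off this reaction: `CCC[C@:9]1(c2ccccc2)[CH2:3][C:5](=O)[O:8]1>>CCC[C:9](c1ccccc1)=[CH2:3].O=[C:5]=[O:8]`. As drawn, from left to right, this step is a loss of carbon dioxide from a beta-lactone ([2+2] cycloreversion to an alkene). How many bonds have to be made between atoms that start apart? None. What do you have on the left? You have one molecule, `CCC[C@:9]1(c2ccccc2)[CH2:3][C:5](=O)[O:8]1`, with a four-membered ring of C9, C3, C5 and O8. What does each ring atom carry? C9 carries a phenyl ring and a propyl chain, and it is drawn with a defined configuration. C3 is a methylene carbon between C9 and C5. C5 carries a carbonyl oxygen, and O8 links C5 to C9. What do you get on the right? C3-C9 rises to a double bond, which gives `[CH2:3]=[C:9](CCC)c1ccccc1`, with C3 as its methylene end. C9 is an alkene carbon there, with no configuration left to draw. O8-C5 rises to a double bond, which gives `O=[C:5]=[O:8]`, where C5 has two oxygens doubly bound to it. Nothing was optimised in a solvent model: the gas-phase geometries are kept, and the energy in such a model is computed on them as they are; every barrier here is an electronic energy at B3LYP-D3(BJ)/def2-SVP; a barrier is counted from the reactant at its lowest located minimum. For this step the calculation gives a barrier of 31.4 kcal/mol in the gas phase and of 27.6 kcal/mol in a conductor-like polarizable continuum model of toluene: the change of medium shifts the barrier by -3.8 kcal/mol. With 172 steps of this class counted, the barrier shifts by a median of -2.1 kcal/mol, in eight of ten steps by -3.5 kcal/mol to -0.3 kcal/mol; this step is one of the counted; it lies below that span. If a further step of this class is in question, take 2.1 kcal/mol off the value in the gas phase, and the result estimates that step's barrier in the conductor-like model of toluene; the margin that goes with the estimate is 1.8 kcal/mol, the span's greatest distance from the median; the margin speaks of the shift alone and leaves open whether the continuum model is right; with 1.8 kcal/mol of margin on 2.1 kcal/mol, eight cases of ten share the sign of the shift, while its size runs from -3.5 kcal/mol to -0.3 kcal/mol. For the step at hand, 31.4 kcal/mol less 2.1 kcal/mol gives 29.3 kcal/mol; in the conductor-like model of toluene the calculation finds 27.6 kcal/mol; the gap, 1.7 kcal/mol, lies inside the margin; with nothing taken off the gap would be 3.8 kcal/mol; the margin goes by the span's longer side, so a step past the end that lies nearer the median may still be inside it.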